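`C/[N:5]=[C:6](N)/[N:8]=[C:9](/C)[C:2]#N`

Notes to self on the cyano shift. The bonds at stake: N5-C2 forms and C9-C2 breaks, both in the same step. Written out with labels, the step is `C/[N:5]=[C:6](N)/[N:8]=[C:9](/C)[C:2]#N>>C[N:5]([C:2]#N)[C:6](N)=[N+:8]=[C-:9]C`.

Reading the reactant `C/[N:5]=[C:6](N)/[N:8]=[C:9](/C)[C:2]#N` as drawn: C9 carries a methyl group and the cyano group, whose carbon is C2, and C9 is doubly bonded to N8. N8 is singly bonded to C6. C6 carries an amino group and is doubly bonded to N5, which bears a methyl group. The chain of reacting atoms is therefore N5, C6, N8, C9, with C2 hanging on C9 at the start.

In the product `C[N:5]([C:2]#N)[C:6](N)=[N+:8]=[C-:9]C` the cyano group stands on N5. C6-N5 drops to a single bond, and C6-N8 rises to a double bond. N8 now has a double bond on either side and a formal positive charge, while C9 keeps its methyl group and is drawn with a formal negative charge. A neutral molecule with no formal charges turns into one drawn with two of them, side by side on N8 and C9.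

Questions to keep in view. How high is the barrier for moving a cyano group from C9 across to N5? What does the product with its separated formal charges cost against the reactant? And how far does the number I write down depend on the level I quote?

Convention before any number: energies are given in electronic energy at B3LYP-D3(BJ)/def2-SVP in the gas phase, unless something else is named, and a barrier is counted from the minimum at the reactant end of the path. The saddle point and the minima on both sides were optimised at B3LYP-D3(BJ)/def2-SVP, and every other level is a single point on those structures.

For the step itself, the optimised structures yield a barrier in electronic energy above the minimum at the reactant end of the path at B3LYP-D3(BJ)/def2-SVP in the gas phase that comes to 55.1 kcal/mol. Across the step I get a reaction energy of 43.7 kcal/mol in electronic energy between the minima at the two ends of the path at B3LYP-D3(BJ)/def2-SVP in the gas phase.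

Now the other levels, one name at a time. Leaving out the D3(BJ) term and keeping the basis set, the single points give a barrier in electronic energy above the minimum at the reactant end of the path at B3LYP/def2-SVP//B3LYP-D3(BJ)/def2-SVP in the gas phase that comes to 55.6 kcal/mol. As for the shift, set against B3LYP-D3(BJ)/def2-SVP, B3LYP/def2-SVP//B3LYP-D3(BJ)/def2-SVP moves the barrier, counted from the minimum at the reactant end of the path, by 0.5 kcal/mol, which counts as about the same, both in electronic energy in the gas phase. The same level comes with a reaction energy of 43.2 kcal/mol in electronic energy between the minima at the two ends of the path at B3LYP/def2-SVP//B3LYP-D3(BJ)/def2-SVP in the gas phase.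

Next level in the list: the calculation finds a barrier in electronic energy above the minimum at the reactant end of the path at M06-2X/def2-TZVP//B3LYP-D3(BJ)/def2-SVP in the gas phase that comes to 58.1 kcal/mol. Set against B3LYP-D3(BJ)/def2-SVP, M06-2X/def2-TZVP//B3LYP-D3(BJ)/def2-SVP raises the barrier, counted from the minimum at the reactant end of the path, by 3.0 kcal/mol, both in electronic energy in the gas phase. Its value for the whole step is a reaction energy of 47.3 kcal/mol in electronic energy between the minima at the two ends of the path at M06-2X/def2-TZVP//B3LYP-D3(BJ)/def2-SVP in the gas phase.

Final level: here the step has a barrier in electronic energy above the minimum at the reactant end of the path at ωB97M-V/def2-TZVP//B3LYP-D3(BJ)/def2-SVP in the gas phase that comes to 57.6 kcal/mol. For product against reactant it comes with a reaction energy of 49.6 kcal/mol in electronic energy between the minima at the two ends of the path at ωB97M-V/def2-TZVP//B3LYP-D3(BJ)/def2-SVP in the gas phase. Set against B3LYP-D3(BJ)/def2-SVP, ωB97M-V/def2-TZVP//B3LYP-D3(BJ)/def2-SVP raises the barrier, counted from the minimum at the reactant end of the path, by 2.5 kcal/mol, both in electronic energy in the gas phase.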